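`[CH3:4][OH:8].FC(F)(F)[C:6](C1OCCO1)=[O:7]>>[CH2:4]=[O:8].FC(F)(F)[C@H:6](C1OCCO1)[OH:7]`

`[CH3:4][OH:8].FC(F)(F)[C:6](c1ccccc1Cl)=[O:7]>>[CH2:4]=[O:8].FC(F)(F)[C@H:6](c1ccccc1Cl)[OH:7]`

Read from left to right, both reactions drawn here are of one class: each is an uncatalysed transfer of two hydrogens from an alcohol to a carbonyl group.

One group changes between the two structures, and it's the group on C6: a 1,3-dioxolan-2-yl group in the 1,3-dioxolan-2-yl member, a 2-chlorophenyl group in the 2-chlorophenyl member. C6 is the carbonyl carbon of the ketone, and the changed group is bonded directly to it, right on an atom that takes up a new bond. The 1,3-dioxolan-2-yl group is a five-membered ring of three carbons and two oxygens, attached through the carbon between the two oxygens. The 2-chlorophenyl group is a benzene ring, attached through one ring carbon, with chlorine on the neighbouring ring carbon. Everything else is common to both members. The alcohol is methanol: C4 carries H4 among its hydrogens, and O8 carries H8. The ketone has O7 double-bonded to C6, and the other group on C6 is a trifluoromethyl group. Two bonds form: H4-C6 and H8-O7. Two bonds break: H4-C4 and O8-H8. As drawn, C4-O8 rises to a double bond and C6-O7 drops to a single bond. The products are formaldehyde, from the methanol, and a secondary alcohol: C6 ends up carrying the former H4, the hydroxyl oxygen O7, the trifluoromethyl group and the member's own group. Note for later: C6 is a stereocentre in that alcohol, drawn with one configuration in both members.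

A gap is called only where it is larger than 1.0 kcal/mol; every barrier below is an electronic energy at B3LYP-D3(BJ)/def2-SVP; either member's barrier starts from the separated molecules; the geometries come from the gas phase for both media. The barriers in the gas phase are 13.8 kcal/mol for the 1,3-dioxolan-2-yl member and 16.4 kcal/mol for the 2-chlorophenyl member; the 1,3-dioxolan-2-yl member's is the lower by 2.6 kcal/mol. In a conductor-like polarizable continuum model of acetonitrile the barrier is 16.0 kcal/mol for the 1,3-dioxolan-2-yl member and 19.2 kcal/mol for the 2-chlorophenyl member, a gap of 3.2 kcal/mol with the 1,3-dioxolan-2-yl member as the lower. Between the gas phase and the conductor-like model of acetonitrile the two barriers move by +2.2 kcal/mol (the 1,3-dioxolan-2-yl member) and +2.8 kcal/mol (the 2-chlorophenyl member): the gap (the 2-chlorophenyl member's barrier less the 1,3-dioxolan-2-yl member's) goes from +2.6 kcal/mol to +3.2 kcal/mol and so moves by 0.6 kcal/mol. Among 250 counted pairs that 226 reactions of the class form, the same change of medium moves a barrier by 2.4 kcal/mol in the median and a pair's gap by 0.4 kcal/mol, sizes without sign; eight of ten gaps move by 0.9 kcal/mol or less; the order that is called in the gas phase, in 136 pairs, stands in the conductor-like model of acetonitrile in 111, is turned round in none and is too close to call in 25; this pair is one of those counted. When a further pair of the class is taken up, the gap in the gas phase carries over to the conductor-like model of acetonitrile as it is, within 0.9 kcal/mol in eight cases of ten; against a gap's 0.4 kcal/mol, a barrier's own median move is 2.4 kcal/mol: twice as much or more; the 0.9 kcal/mol comes from the spread of the gaps' moves and holds nothing of the error of the continuum model. Worked on this pair: a move of 0.6 kcal/mol, within the 0.9 kcal/mol that eight of ten keep; and the order stands: the lower barrier is the 1,3-dioxolan-2-yl member's in the gas phase and in the conductor-like model of acetonitrile.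

How often such an estimate holds was counted on some computed cases of the class; for further cases it may hold less often.

Outside that comparison, on the same geometries, the more reliable ωB97M-V/def2-TZVP gives gas-phase barriers of 23.6 kcal/mol for the 1,3-dioxolan-2-yl member and 25.9 kcal/mol for the 2-chlorophenyl member.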